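`CC[C@@:9]1(CC#N)[CH2:7][C:1](=O)[O:8]1`

Start with what the drawing gives you. C9 carries an ethyl group and a cyanomethyl group, and it is bonded to the ring oxygen O8 and to the methylene carbon C7. C7 bears two hydrogens and nothing else besides its two ring neighbours. C1 is the carbonyl carbon, bonded to C7 and to O8. Go round and you count a ring of four atoms: C9, C7, C1 and O8. The cyano group stands at the end of the cyanomethyl arm, one carbon away from C9. Here is the reaction as drawn: `CC[C@@:9]1(CC#N)[CH2:7][C:1](=O)[O:8]1>>CC[C:9](CC#N)=[CH2:7].O=[C:1]=[O:8]`. As drawn, from left to right, this step is a loss of carbon dioxide from a beta-lactone ([2+2] cycloreversion to an alkene).

Which bonds change? Compare the two sides of the drawing. C7-C1 breaks and C9-O8 breaks. C7-C9 rises to a double bond, and O8-C1 gains double-bond character. On the right you find an alkene with the ethyl and cyanomethyl groups on C9 and a bare methylene end at C7, next to carbon dioxide, which holds C1 and O8.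

What might you expect from the structures alone? The forecaster reasoned that stretching C9-O8 would place partial positive charge on a tertiary carbon. It thought the two alkyl-type groups on C9 would stabilize that charge. It expected the negative end of the polarization to sit on O8, in a carboxylate-like fragment on C1. The forecaster argued that breaking C7-C1 first would put charge on an unstabilized primary carbon. It thought the cyano group would temper this picture only slightly. So C9-O8 should stretch first, and the forecaster concluded that C7-C1 would follow as the double bond developed. The forecaster judged that a downhill fragmentation should reach its transition state roughly midway. It expected a single transition state and one continuous stage. It also guessed a figure for the barrier.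

Now let us walk the path from the reactant end to the product end. What follows is electronic energy at B3LYP-D3(BJ)/def2-SVP in the gas phase wherever nothing else is named, with each barrier counted from the minimum at the reactant end of the path. By bond order is meant the Wiberg bond order in the IAO basis.

Keep your eye on the two bonds that break, C7-C1 and C9-O8. Your opening stop lies on the climb towards the top. 27% into the stretch of the path in which the bonds change, the electronic energy at B3LYP-D3(BJ)/def2-SVP in the gas phase stands at 23.9 kcal/mol above the minimum at the reactant end of the path; C7-C1 is 1.57 Å long (bond order 0.88), C9-O8 is 1.95 Å long (0.59).

Where does the transition state lie? The transition state comes at 55% of the stretch of the path in which the bonds change. The blind forecast that the transition state would be central holds: judged by how far the bond changes have come, the transition state is central.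

And how high is the top? The calculation gives a 35.7 kcal/mol barrier in electronic energy above the minimum at the reactant end of the path at B3LYP-D3(BJ)/def2-SVP in the gas phase. Beside it stands a 40.8 kcal/mol barrier in electronic energy above the minimum at the reactant end of the path at ωB97M-V/def2-TZVP//B3LYP-D3(BJ)/def2-SVP in the gas phase. For the height, the blind forecast of 40.0 kcal/mol for the barrier in electronic energy above the minimum at the reactant end of the path at B3LYP-D3(BJ)/def2-SVP in the gas phase came out 4.3 kcal/mol too high.

Next, take the two breaking bonds one at a time. Do they go together, or one after the other? Look for the place on the path where each has come to the middle of its change. C9-O8 reaches half of its change at 39% of the stretch of the path in which the bonds change. C7-C1 reaches half of its change at 60% of that stretch. Now stop at the saddle point and compare the two there. At the transition state, C7-C1 is less advanced than C9-O8. On the sequence: the blind forecast that C9-O8 would change before C7-C1 along the path holds: along the path C9-O8 changes before C7-C1.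

What about the shape of the whole profile? Does it pause anywhere on the way? The forecast that the path would run in one stage holds: the path has a single stage.

Now cross to the far side of the transition state and look at the same two bonds once more, at the last point of the stretch in which they change. 97% into the stretch of the path in which the bonds change, the electronic energy at B3LYP-D3(BJ)/def2-SVP in the gas phase stands at 12.0 kcal/mol above the minimum at the reactant end of the path; C7-C1 is 2.24 Å long (bond order 0.10), C9-O8 is 2.41 Å long (0.02). The point at 97% of that stretch is not the path's end: its energy stands 22.9 kcal/mol above the minimum at the product end of the path. The path shows a reaction energy in electronic energy between the minima at the two ends of the path at B3LYP-D3(BJ)/def2-SVP in the gas phase that comes to -10.9 kcal/mol.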